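The question is this: for the step `O=[N+]([O-])/[CH:9]=[CH:4]/[CH:1]=[CH:2]/CCC[CH:7]=[CH2:3]>>O=[N+]([O-])[C@H:9]1[CH2:3][C@@H:7]2CCC[C@H:2]2[CH:1]=[CH:4]1`, how high is the barrier, how long are the two forming bonds at the transition state, and how far along the path does that transition state stand?

The forecaster had the structures, the bonds that change, the level and the medium in front of it. It saw no number of the calculation.

The step drawn here, read from left to right, is an intramolecular Diels-Alder reaction.

The structures come first. C9 carries the nitro group and starts a chain of four carbons, C9, C4, C1 and C2, with a double bond between C4 and C9 and another between C2 and C1. From C2 a tether of three methylene groups runs to C7, and C7 holds a double bond to the terminal carbon C3. Two bonds form, C2-C7 and C9-C3. The new bond C9-C3 joins the carbon with the nitro group to the terminal carbon, and the new bond C2-C7 joins the two ends of the tether. C1-C4 rises to a double bond, while C2-C1, C4-C9 and C7-C3 each drop to a single bond. The product is a five-membered ring fused to a six-membered ring, and the six-membered ring carries the nitro group and one double bond.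

The forecaster mistakenly reasoned that the nitro group would make C9 strongly electrophilic, whereas the electrophilic end of such a diene is the far carbon, C2. It thought that the alkene would owe its electron richness to the alkyl substituent on C7 alone. It expected the unsubstituted carbon C3 to be the most nucleophilic partner for the supposedly electrophilic C9. The forecaster inferred that C9-C3 should be short at the transition state. The forecaster thought that C2-C7 would be long at that point, since it would join two substituted carbons under the constraint of the short tether. The forecaster reasoned that closing a five-membered ring with a trans fusion would add to the cost. It expected a barrier somewhat above that of a comparable intermolecular case. The forecaster concluded that one advanced bond, one bond barely started and a strongly exothermic product would go with an early transition state.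

The calculation locates a saddle point with a single imaginary frequency of 468i cm-1. Its ring fusion is trans. The optimised structure has a C2-C7 distance of 2.20 Å at the transition state. The forecast of 2.75 Å for C2-C7 came out 0.55 Å too long. The other forming bond stands at a C9-C3 distance of 2.26 Å. The forecast of 2.05 Å for C9-C3 came out 0.21 Å too short. Set beside these stand a C2-C7 distance of 1.53 Å at the product end of the path and a C9-C3 distance of 1.54 Å.

The energies come next. Unless something else is named, an energy here is an electronic energy at ωB97M-V/def2-TZVP on geometries from B3LYP-D3(BJ)/def2-SVP in the gas phase and a barrier is counted from the minimum at the reactant end of the path. The closure as a whole has a -39.4 kcal/mol reaction energy between the minima at the two ends of the path, in electronic energy at ωB97M-V/def2-TZVP//B3LYP-D3(BJ)/def2-SVP in the gas phase. Turning to the barrier, on the geometries optimised at B3LYP-D3(BJ)/def2-SVP, the saddle point's and those of the minima on both sides, the barrier in electronic energy above the minimum at the reactant end of the path in the gas phase comes to 17.9 kcal/mol at B3LYP-D3(BJ)/def2-SVP, 22.8 kcal/mol at ωB97X-D/6-311+G(d,p), 21.4 kcal/mol at ωB97X-D/def2-SVP, 23.8 kcal/mol at ωB97X-D/def2-TZVP and 22.0 kcal/mol at ωB97M-V/def2-TZVP. The blind forecast of 26.5 kcal/mol for the barrier in electronic energy above the minimum at the reactant end of the path at ωB97M-V/def2-TZVP//B3LYP-D3(BJ)/def2-SVP in the gas phase came out 4.5 kcal/mol too high. On the medium, the barrier, counted from the reactant at its lowest located minimum, moves by 0.0 kcal/mol on the way from the gas phase into the SMD (solvation model based on density) continuum model of acetonitrile, at B3LYP-D3(BJ)/def2-SVP, in electronic energy: the two values count as about the same. The barrier, counted from the reactant at its lowest located minimum, moves by 0.2 kcal/mol on the way from the gas phase into the SMD (solvation model based on density) continuum model of toluene, at B3LYP-D3(BJ)/def2-SVP, in electronic energy: the two values count as about the same.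

How far along the path does the transition state stand? The charges are IAO charges and the bond orders are of Wiberg's kind, in the IAO basis, at B3LYP-D3(BJ)/def2-SVP. The two forming bonds show a bond order of 0.36 for C2-C7 at the transition state and a bond order of 0.35 for C9-C3. Along the chain the structure has a bond order of 1.42 for C1-C4, a bond order of 1.44 for C2-C1 and a bond order of 1.43 for C4-C9. The old terminal double bond stands at a bond order of 1.51 for C7-C3. Along the path the bonds change in one stage. C2-C7 stands at 37% of its change in bond order at the transition state, and C9-C3 stands at 35% of its change in bond order. On average the two forming bonds stand at 36% of their change in bond order. The blind forecast that the transition state would be early holds: the saddle point is early.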